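`Fc1cccc(-c2cn[c:4]([N:6]=[N+:9]=[N-:3])[n:5]c2)c1`

One bond to make, N5-N3, and none to break as drawn: the terminal azide nitrogen N3 closes onto the ring nitrogen N5, and in the same step C4-N6 gains double-bond character. One molecule goes in and one comes out, with the same atoms, so this is an isomerisation.

The reactant is `Fc1cccc(-c2cn[c:4]([N:6]=[N+:9]=[N-:3])[n:5]c2)c1`. Its core is a pyrimidine, a six-membered ring with two nitrogens, and the ring carries two substituents. On C4, the carbon between the two ring nitrogens, sits the azide group, a chain of three nitrogens. N6 is attached to C4, then comes N9 with the formal plus charge, then N3 with the formal minus charge. N5 is one of the two ring nitrogens next to C4; the other one carries no label. Across the ring from C4, a carbon bears a meta-fluorophenyl group.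

The product is `Fc1cccc(-c2cn[c:4]3[n:6][n:9][n:3][n:5]3c2)c1`, drawn with no formal charges. It has two fused rings: a five-membered tetrazole ring on a six-membered ring. The new ring runs from C4 through N6, N9, N3 and N5 back to C4, so C4 and N5 are the atoms that both rings share. N5 now has three ring neighbours: C4, N3 and a ring carbon. The three azide nitrogens are all ring atoms in the product, and the open chain is gone. The unlabelled nitrogen stays next to C4 in the six-membered ring. The meta-fluorophenyl group stays on the same carbon, across the ring from C4, with its fluorine where it was.

38 reactions that we have computed ourselves make up a card of this reaction's class: each, as drawn, an azide-tetrazole ring closure, each with a path that joins its two ends; all of them start from a 2-azidopyrimidine with a group at position 5. At ωB97M-V/def2-TZVP//B3LYP-D3(BJ)/def2-SVP in the gas phase, all energies are electronic; a barrier counts from the minimum at the reactant end of the path. The card's median barrier is 24.2 kcal/mol, and eight of ten of its barriers lie between 23.9 kcal/mol and 24.5 kcal/mol. Tried on its own members, each left out in turn, the median of the others misses the calculated barrier by 0.2 kcal/mol on the mean; 100% of these estimates lie within two kcal/mol. For this reaction the estimate, the median of the other members, is 24.2 kcal/mol. The barrier from the calculation itself is 24.1 kcal/mol. This barrier lies inside the span in which eight of ten of the card's barriers lie. At 0.1 kcal/mol too high, the estimate's miss is about as large as the card's mean error of 0.2 kcal/mol. At the saddle point, N5-N3 measures 1.93 Å to 1.94 Å in eight of ten of the card's reactions, 1.93 Å by the card's estimate and 1.93 Å in the calculation. By how far its bonds have changed, this is an early transition state.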